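The forecaster judged the pairing in `C1CC1[N+:5](=[CH2:1])[O-:8].N#C/[CH:6]=[CH:3]/C#N>>N#C[C@H:6]1[CH2:1][N:5](C2CC2)[O:8][C@@H:3]1C#N` a favourable one. The step drawn here, read from left to right, is a 1,3-dipolar cycloaddition of a nitrone to an alkene. Partner A is `[CH2:1]=[N+:5]([O-:8])C1CC1`, which bears C1, N5 and O8, and partner B is `N#C/[CH:6]=[CH:3]/C#N`, which bears C3 and C6. Read off the drawing, two bonds form, C1-C6 and O8-C3, and the product holds a five-membered ring of C1, N5, O8, C3 and C6. C3 and C6 each keep a cyano group, and the three-membered carbon ring stays on N5.

Three things have to be known: how high the barrier stands, how long the new bonds are at the transition state, and what that transition state looks like. The forecaster reasoned that the unsubstituted C1 should be open and nucleophilic, though the latter is probably mistaken, as the nucleophilic end of a nitrone is the oxygen. The two cyano groups should lower the empty orbital of partner B and make it a strong acceptor. Partner A should therefore donate into partner B. The forecaster concluded that C1-C6 would be the shorter new bond at the transition state, and that O8-C3 would be the longer one. The forecaster reasoned that the two cyano groups and the open C1 should keep the barrier down, while the lost conjugation of partner A should keep it from vanishing. The forecaster concluded that the transition state would be early because the step should release energy and both new bonds should still be long.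

Now the calculation has to speak, and the path comes before any number. How many stages does it contain? Along the path the bonds change in one stage. How long are the new bonds at the saddle point? The optimised structure has C1-C6 at 2.03 Å at the transition state. The forecast of 2.20 Å for C1-C6 was 0.17 Å too long. For the other new bond, the same structure shows O8-C3 at 2.08 Å. The forecast of 2.40 Å for O8-C3 was 0.32 Å too long. The yardstick for those distances is C1-C6 at 1.55 Å at the product end of the path and O8-C3 at 1.44 Å.

Distances need a second measure beside them, and its terms need fixing: by bond order is meant the Wiberg bond order in the IAO basis, by charge the IAO charge, at B3LYP-D3(BJ)/def2-SVP. On that measure the saddle point carries a C1-C6 bond order of 0.49 at the transition state and an O8-C3 bond order of 0.37. The three bonds already present in the partners carry a C1-N5 bond order of 1.30, a C6-C3 bond order of 1.30 and an N5-O8 bond order of 1.25. As for progress, C1-C6 has made 51% of its change in bond order, and O8-C3 has made 37% of its change in bond order. On average the two forming bonds stand at 44% of their change in bond order, with a synchronicity of 0.84 at the transition state. The blind forecast that the transition state would be early does not hold: the saddle point is central.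

Which pairing of frontier orbitals has the narrower gap? The gap from the HOMO of partner A to the LUMO of partner B at B3LYP-D3(BJ)/def2-SVP, 2.9 eV, is smaller than the gap from the HOMO of partner B to the LUMO of partner A at B3LYP-D3(BJ)/def2-SVP, 7.8 eV. And what passes between the partners on the way to the saddle point? Partner A has given up 0.16 e of charge at the transition state, and partner B has taken up 0.16 e of charge at the transition state.

Before any energy can be trusted, its terms need fixing too: unless something else is named, an energy here is an electronic energy at ωB97M-V/def2-TZVP on geometries from B3LYP-D3(BJ)/def2-SVP in the gas phase and a barrier is counted from the complex of the two partners. What does it cost to bend the partners into shape? The electronic distortion energy of partner A at B3LYP-D3(BJ)/def2-SVP in the gas phase, 15.7 kcal/mol, and that of partner B, 15.2 kcal/mol, are about the same. And what do they pay back? The saddle point brings an electronic interaction energy of -28.4 kcal/mol between the two distorted partners at the transition state at B3LYP-D3(BJ)/def2-SVP in the gas phase. What does the whole step deliver? The calculation arrives at a reaction energy of -19.8 kcal/mol in electronic energy between the minima at the two ends of the path at ωB97M-V/def2-TZVP//B3LYP-D3(BJ)/def2-SVP in the gas phase. One question remains: how high is the barrier from the complex, and how firmly does that figure stand when the method changes? Level after level on the same structures (the saddle point and the minima on both sides, from B3LYP-D3(BJ)/def2-SVP), the barrier in electronic energy above the complex of the two partners in the gas phase reads 13.0 kcal/mol at B3LYP-D3(BJ)/def2-SVP, 14.2 kcal/mol at B3LYP/6-31G(d), 12.3 kcal/mol at B3LYP-D3(BJ)/6-31G(d), 16.1 kcal/mol at ωB97X-D/def2-TZVP and 15.6 kcal/mol at ωB97M-V/def2-TZVP. The blind forecast of 11.0 kcal/mol for the barrier in electronic energy above the complex of the two partners at ωB97M-V/def2-TZVP//B3LYP-D3(BJ)/def2-SVP in the gas phase was 4.6 kcal/mol too low.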